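`C[CH:7]=[N+:4]=[N-:1].C[C:3]#[C:6]CO>>C[C@@H:7]1[N:4]=[N:1][C:6](CO)=[C:3]1C`

`c1ccc([CH:7]=[N+:4]=[N-:1])cc1.C[C:3]#[C:6]CO>>C[C:3]1=[C:6](CO)[N:1]=[N:4][C@H:7]1c1ccccc1`

Each of the two reactions drawn here, read from left to right, is a 1,3-dipolar cycloaddition of a diazo compound to an alkyne.

In the methyl member and the phenyl member alike, the partner is the same alkyne: C3 carries a methyl group, C6 carries a hydroxymethyl group, and C3-C6 is the triple bond between them. The same three-atom diazo unit meets it in each: C7 is double-bonded to N4 and N4 to N1, with the positive formal charge on N4 and the negative one on N1. Two bonds form, C7-C3 and N1-C6, and none breaks. C7-N4 drops to a single bond, and C3-C6 stands as a double bond in the product. The diazo compound of the methyl member is diazoethane, and that of the phenyl member is phenyldiazomethane. They differ in one group, which sits directly on C7, an atom that gains a bond: a methyl group in the methyl member, a phenyl group in the phenyl member. C7 also carries one hydrogen in each. Each product has a five-membered ring of C7, N4, N1, C6 and C3, with a double bond between N4 and N1. C7 is the saturated ring atom, and it keeps its hydrogen and the varied group; C6 keeps the hydroxymethyl group and C3 the methyl group.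

For either member a barrier is the height above the separated molecules; the geometries come from B3LYP-D3(BJ)/def2-SVP for both levels; two barriers that lie 1.0 kcal/mol or less apart count as too close to call; the barriers are given in electronic energy, in the gas phase. The barriers at B3LYP-D3(BJ)/def2-SVP are 11.3 kcal/mol for the methyl member and 12.4 kcal/mol for the phenyl member; between the two lies a gap of 1.1 kcal/mol, the methyl member being the lower. At B3LYP-D3(BJ)/def2-TZVP one finds a barrier of 14.0 kcal/mol for the methyl member and of 15.3 kcal/mol for the phenyl member; the gap is 1.3 kcal/mol, and the lower barrier is the methyl member's. The barriers move by +2.7 kcal/mol for the methyl member and by +2.9 kcal/mol for the phenyl member between B3LYP-D3(BJ)/def2-SVP and B3LYP-D3(BJ)/def2-TZVP; the phenyl member's barrier less the methyl member's makes a gap of +1.1 kcal/mol before the change and of +1.3 kcal/mol after, a move of 0.2 kcal/mol. For the 407 pairs counted in this class, which 380 reactions make up, the same change of level moves a barrier by 2.5 kcal/mol in the median and a pair's gap by 0.4 kcal/mol, sizes without sign; eight of ten gaps move by 1.0 kcal/mol or less; the order that is called at B3LYP-D3(BJ)/def2-SVP, in 282 pairs, stands at B3LYP-D3(BJ)/def2-TZVP in 247, is turned round in 1 and is too close to call in 34; the count takes in this pair too. For a further pair of this class, what the gap is at B3LYP-D3(BJ)/def2-SVP serves as the estimate at B3LYP-D3(BJ)/def2-TZVP, and eight of ten stay within 1.0 kcal/mol of that; a barrier by itself moves by 2.5 kcal/mol in the median, at least twice as far as a gap (0.4 kcal/mol); the 1.0 kcal/mol comes from the spread of the gaps' moves and says nothing of the error of either level. Here the gap moves by 0.2 kcal/mol, which is within the allowance of 1.0 kcal/mol; the pair's order holds: the methyl member has the lower barrier at B3LYP-D3(BJ)/def2-SVP and at B3LYP-D3(BJ)/def2-TZVP.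

How often such an estimate holds was counted on some computed cases of the class; for further cases it may hold less often.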